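Put yourself in the forecaster's seat and look only at the drawing, `C[N:5](C)[C:7](O)(O)[CH:9]=[CH2:6]>>C[N:5](C)[CH2:6][CH:9]=[C:7](O)O`. The forecaster thought at once of an amino group shifting from one end of a three-carbon unit to the other. Before we hear the reasoning, read the structures yourself. In the reactant `[CH2:6]=[CH:9][C:7](O)(O)[N:5](C)C`, N5 is bonded to C7, and C7 carries two hydroxyl groups and the vinyl carbon C9. In the product `C[N:5](C)[CH2:6][CH:9]=[C:7](O)O`, N5 is bonded to C6. Between the two pictures N5-C7 breaks and C6-N5 forms. C6-C9 drops to a single bond, and C7-C9 rises to a double bond. Count the reacting atoms, N5, C7, C9 and C6: they make a ring of four.

What did the forecaster make of that ring? The forecaster pictured the nitrogen bridging both ends of the unit at the saddle point. It reasoned that the nitrogen lone pair would overlap awkwardly with both termini at once, so the barrier should be raised by that geometry. Against this, the forecaster argued that the oxygen lone pairs of the two hydroxyl groups would stabilise positive charge building on the carbon that nitrogen leaves. It thought that this help should pull the barrier down, but it expected the four-membered arrangement to keep the barrier above that of a rotation or a proton shift. The forecaster reasoned further that the reactant would give up the stabilisation of having nitrogen and two oxygens on one carbon. And the geometry? The forecaster expected both partial bonds to be stretched to a comparable extent, with the forming one the longer of the two, so the transition state should be central.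

Now the saddle point itself. The calculation gives lengths of 2.23 Å for C6-N5 and 2.27 Å for N5-C7 at the transition state. How do the two compare? N5-C7 at the transition state, 2.27 Å, is longer than C6-N5, 2.23 Å. A word on definitions comes next: the bond orders are of Wiberg's kind, in the IAO basis and the charges are IAO charges, at B3LYP-D3(BJ)/def2-SVP on the data set's geometries. On how far each bond has changed: C6-N5 has made 42% of its change in bond order at the transition state, and N5-C7 has made 67% of its change in bond order. For the pair, the two forming and breaking bonds have made 54% of their change in bond order on average. Where does the charge sit? The calculation puts 0.49 e on C7 and -0.38 e on N5.

How high is the climb? A convention comes before any energy: energies are given in electronic energy at B3LYP-D3/TZVP in the gas phase, unless something else is named, and a barrier is counted from the reactant as the data set optimised it on its own. The RGD1 data set gives the energies, at B3LYP-D3/TZVP; ours, on the set's geometries, are the bond orders and charges, at B3LYP-D3(BJ)/def2-SVP; the set assigned the saddle point to this reaction with a trained classifier, and it reports no path followed from it at a DFT level. With that said, the calculation gives a barrier of 64.8 kcal/mol in electronic energy at B3LYP-D3/TZVP in the gas phase (above the reactant as the data set optimised it on its own). Between the two sides it gives a -6.1 kcal/mol reaction energy in electronic energy at B3LYP-D3/TZVP in the gas phase (between the molecules of the two sides, each as the data set optimised it on its own). For the way back it gives a 71.0 kcal/mol reverse barrier in electronic energy at B3LYP-D3/TZVP in the gas phase (above the product as the data set optimised it on its own).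

Now you can go through the items one at a time. On the forming bond: the blind forecast of 2.25 Å for C6-N5 at the transition state was 0.02 Å too long, which counts as a hit. On the breaking bond: the forecast of 2.15 Å for N5-C7 was 0.12 Å too short, which counts as a hit. On the position of the saddle point: the blind forecast that the transition state would be central holds: this is a central transition state. On the barrier: the blind forecast of 32.0 kcal/mol for the barrier in electronic energy at B3LYP-D3/TZVP in the gas phase (above the reactant as the data set optimised it on its own) was 32.8 kcal/mol too low.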